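Look first at what sits on the reacting atoms in `C[Si:3](C)(C)[C:8](=[O:5])c1cccc(C#N)c1` and `COc1ccccc1[C:8](=[O:5])[Si:3](C)(C)C`. In both molecules C8 carries three groups: a trimethylsilyl group through Si3, a doubly bonded oxygen O5, and an aryl ring.

Which bonds change? The step is drawn as `C[Si:3](C)(C)[C:8](c1cccc(C#N)c1)=[O:5]>>C[Si:3](C)(C)[O:5][C:8]c1cccc(C#N)c1`, and for the other molecule as `COc1ccccc1[C:8](=[O:5])[Si:3](C)(C)C>>COc1ccccc1[C:8][O:5][Si:3](C)(C)C`. Si3-O5 forms, Si3-C8 breaks, and C8-O5 drops to a single bond. As drawn, C8 ends with two bonds, one to O5 and one to the ring.

What differs between the two? The ring on C8 has a cyano group at its meta position in the 3-cyanophenyl member and a methoxy group at its ortho position in the 2-methoxyphenyl member. That ring sits directly on C8, an atom that loses a bond.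

What should the ring do to the barrier? The forecaster pictured a p orbital at C8 emptying during the shift and expected a strong donor on the ring to help. The ortho methoxy group should feed density toward C8 through the ring, and its oxygen could come close to that vacancy. It should also twist the acyl group out of the ring plane in the reactant, and its ether oxygen might touch the moving silicon. The forecaster judged that the meta cyano group would act inductively and would be somewhat unfavorable by comparison. The forecaster concluded that the 2-methoxyphenyl member would have the lower barrier and guessed how wide the gap would be. What follows is electronic energy at ωB97M-V/def2-TZVP on geometries from B3LYP-D3(BJ)/def2-SVP in the gas phase wherever nothing else is named, with each barrier counted from the reactant at its lowest located minimum.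

The blind forecast that the 2-methoxyphenyl member would have the lower barrier does not hold: the barrier in electronic energy above the reactant at its lowest located minimum at ωB97M-V/def2-TZVP//B3LYP-D3(BJ)/def2-SVP in the gas phase for the 2-methoxyphenyl member, 31.1 kcal/mol, is higher than that for the 3-cyanophenyl member, 29.5 kcal/mol. As for the width of the gap, the blind forecast of 2.0 kcal/mol for the gap by which the 2-methoxyphenyl member would lie below the other, both barriers taken in electronic energy above the reactant at its lowest located minimum at ωB97M-V/def2-TZVP//B3LYP-D3(BJ)/def2-SVP in the gas phase, came out 3.6 kcal/mol too large. In the calculation, the barrier in electronic energy above the reactant at its lowest located minimum at ωB97M-V/def2-TZVP//B3LYP-D3(BJ)/def2-SVP in the gas phase of the 2-methoxyphenyl member lies 1.6 kcal/mol above that of the 3-cyanophenyl member.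

What do the two transition states look like? The ring sits on C8. The next bond to ask about is Si3-C8. The bond orders are of Wiberg's kind, in the IAO basis, at B3LYP-D3(BJ)/def2-SVP. In distance, Si3-C8 at the transition state of the 3-cyanophenyl member, 2.05 Å, is longer than that bond at the transition state of the 2-methoxyphenyl member, 2.00 Å. In bond order, the share of its change in bond order that Si3-C8 has made at the transition state of the 3-cyanophenyl member, 43%, is larger than that at the transition state of the 2-methoxyphenyl member, 35%.

Then comes the new bond, Si3-O5. The two members are about the same in the Si3-O5 distance and the share of its change in bond order that Si3-O5 has made, all at the transition state.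

How do the bonds of one member stand against each other? At the transition state of the 2-methoxyphenyl member, Si3-O5 is further along than Si3-C8. And the position along the path? The transition state is central in both members.

Where does the step end? The reaction energy in electronic energy between the separate, relaxed molecules of the two sides at ωB97M-V/def2-TZVP//B3LYP-D3(BJ)/def2-SVP in the gas phase for the 3-cyanophenyl member, 21.7 kcal/mol, is lower than that for the 2-methoxyphenyl member, 24.6 kcal/mol.

One pair of barriers remains. The barrier in electronic energy above the reactant at its lowest located minimum at B3LYP-D3(BJ)/def2-SVP in the gas phase for the 3-cyanophenyl member, 36.2 kcal/mol, and that for the 2-methoxyphenyl member, 36.8 kcal/mol, are about the same.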